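The bonds to be broken and made are all there in the drawn reaction, `C[N:10]1[C:1](=[O:2])[C:4](=[O:9])[CH:5]=[C:7]1c1ccc(-c2ncco2)cc1>>C/[N:10]=[C:7](\c1ccc(-c2ncco2)cc1)[CH:5]=[C:4]=[O:9].[C-:1]#[O+:2]`. Two bonds break, N10-C1 and C1-C4, and none is marked as new; the other changes are changes of order among the atoms that stay bonded.

Read the reactant atom by atom. It is a five-membered ring of N10, C1, C4, C5 and C7. N10 carries a methyl group. C1 and C4 are neighbouring carbonyl carbons: C1 bears O2 and C4 bears O9, each by a double bond. C5 carries one hydrogen and is double-bonded to C7. C7 carries a benzene ring, and the opposite position of that benzene ring holds an oxazole ring, joined through the carbon between its nitrogen and its oxygen.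

C1 is bonded to N10, C4 and O2 and to nothing else. Cut N10-C1 and C1-C4, and that carbon leaves with its oxygen as carbon monoxide, `[C-:1]#[O+:2]`, while C1-O2 rises to a triple bond. The five-membered ring is gone, and an open chain remains, `C/[N:10]=[C:7](/[CH:5]=[C:4]=[O:9])c1ccc(-c2ncco2)cc1`, running from N10 through C7 and C5 to C4 and O9. N10 keeps its methyl group, and N10-C7 rises to a double bond. C5-C7 drops to a single bond. C4-C5 rises to a double bond, which gives C4 two double bonds, to C5 and to O9: the ketene end of the chain. C4-O9 is drawn double on both sides. The benzene and oxazole rings stay on C7 as they were drawn.

How high is the pass for all of this in one step?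

Energies are electronic, at B3LYP-D3(BJ)/def2-SVP; the barrier is counted from the minimum at the reactant end of the path; each number in a solvent rests on single points at the gas-phase geometries and is set against the gas phase; 0.5 kcal/mol or less counts as about the same. For this ring opening the calculation finds a barrier of 45.5 kcal/mol in the gas phase. The ring atom that leaves is C1, with O2 still on it. In the conductor-like model acetonitrile raises the barrier by 5.3 kcal/mol and toluene raises it by 2.8 kcal/mol. In SMD acetonitrile raises the barrier by 6.9 kcal/mol and toluene raises it by 4.6 kcal/mol. For toluene SMD leaves the barrier 1.8 kcal/mol above the conductor-like model's, the larger of the two gaps between the models. The charges are IAO charges. The labelled atoms are the ring atoms N10, C1, C4, C5 and C7 as drawn, with the carbonyl oxygens O2 and O9; at them N10-C1 and C1-C4 break, and N10-C7, C1-O2, C4-C5 and C5-C7 change in bond order. At the transition state the labelled atoms bear 0.12 e less charge, signs aside, than at the reactant end of the path. In every 100 steps computed alike whose labelled atoms bear over 0.10 e less charge, signs aside, at the transition state, acetonitrile in the conductor-like model lowers the barrier in 31, raises it in 34 and leaves it about the same in 35: this step belongs to the 34 with the higher barrier; in SMD acetonitrile raises this step's barrier.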